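The forecaster had the structures in front of it, the list of bonds that change, the level and the medium, and it could see no number from the calculation. The step as drawn is `[H]/N=[CH:4]/[C:3](N)=[N:6]\[NH:8]C>>[H]/N=[CH:4]/[NH:8]C.N[C:3]#[N:6]`. I read that like any scheme on my desk, left side to right side. On the left, C4 is the imine carbon and is bonded to C3. C3 carries an amino group and is double bonded to N6. N6 is single bonded to N8, and N8 carries a methyl group and one hydrogen. On the right, N8 sits on C4 in `[H]/N=[CH:4]/[NH:8]C`, and C3 and N6 leave in `[N:6]#[C:3]N`. So N8-C4 forms, while C3-C4 breaks and N8-N6 breaks. C3-N6 is drawn double on the left and triple on the right. N8, N6, C3 and C4 form a ring of four atoms at the transition state.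

The forecaster reasoned that N8 would use its lone pair to attack C4 while its bond to N6 lengthened. It reasoned that the electrons of that breaking bond would feed into C3-N6 as C3-C4 broke. The forecaster expected the amino group on C3 and the methyl on N8 to help a little. It argued that a nitrogen shift through a four-centre geometry with two sigma bonds breaking at once should be costly in itself. The forecaster thought that no strong driving force would lower the barrier. At the transition state both bonds being cut should be stretched and still partly there, with the nitrogen-nitrogen bond a little shorter than the carbon-carbon bond. The new bond between N8 and C4 should be partly formed. The forecaster judged that making and breaking would run roughly in step, and that the transition state would be central.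

Now for the calculated structures, and the carbon-carbon bond comes up for inspection. The optimised geometries start from a C3-C4 distance of 1.49 Å at the reactant end of the path and reach a C3-C4 distance of 1.62 Å at the transition state. The forecast of 2.05 Å for C3-C4 was 0.43 Å too long. The nitrogen-nitrogen bond is the other one being cut. Here the path starts from an N8-N6 distance of 1.43 Å at the reactant end of the path and reaches an N8-N6 distance of 1.94 Å at the transition state. The forecast of 1.95 Å for N8-N6 was 0.01 Å too long, which counts as a hit. For the new bond the saddle point holds an N8-C4 distance of 1.53 Å, and next comes an N8-C4 distance of 1.35 Å at the product end of the path. The motion across the saddle point carries a single imaginary frequency of 463i cm-1. N8-N6 makes up 82% of the stretching of the three forming and breaking bonds in the imaginary mode, while C3-C4 makes up 11% of the stretching of the three forming and breaking bonds in the imaginary mode and N8-C4 makes up 7% of the stretching of the three forming and breaking bonds in the imaginary mode.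

How high is the climb to that saddle point? Energies are given in electronic energy at B3LYP-D3(BJ)/def2-SVP in the gas phase, unless something else is named, and a barrier is counted from the minimum at the reactant end of the path. One check comes in with a barrier in electronic energy above the minimum at the reactant end of the path at M06-2X/def2-TZVP//B3LYP-D3(BJ)/def2-SVP in the gas phase that comes to 67.9 kcal/mol. A second comes in with a barrier in electronic energy above the minimum at the reactant end of the path at ωB97M-V/def2-TZVP//B3LYP-D3(BJ)/def2-SVP in the gas phase that comes to 66.6 kcal/mol. Last comes a barrier in electronic energy above the minimum at the reactant end of the path at B3LYP-D3(BJ)/def2-SVP in the gas phase that comes to 62.5 kcal/mol. The blind forecast of 46.0 kcal/mol for the barrier in electronic energy above the minimum at the reactant end of the path at B3LYP-D3(BJ)/def2-SVP in the gas phase was 16.5 kcal/mol too low. Over the full step the calculation has a reaction energy in electronic energy between the minima at the two ends of the path at B3LYP-D3(BJ)/def2-SVP in the gas phase that comes to -23.4 kcal/mol.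

What remains is the state of the bonds at the top of the climb. By bond order is meant the Wiberg bond order in the IAO basis, by charge the IAO charge. The saddle point carries N8-C4 with a bond order of 0.85 at the transition state, C3-C4 with a bond order of 0.74 and N8-N6 with a bond order of 0.56. In the same structure I also read C3-N6 with a bond order of 1.82. For the charges, the path has N8 with a charge of -0.32 e at the reactant end of the path and N8 with a charge of -0.18 e at the transition state. On the partner atom there is C4 with a charge of 0.01 e at the reactant end of the path and C4 with a charge of 0.10 e at the transition state. Turning to how far each bond has come, N8-C4 has made 67% of its change in bond order. Of the two bonds being cut, C3-C4 has made 26% of its change in bond order, and N8-N6 has made 45% of its change in bond order. So by bond order, making runs ahead of breaking, not roughly in step with it as the forecaster had guessed. The three forming and breaking bonds have made 46% of their change in bond order on average. The blind forecast that the transition state would be central holds: this is a central transition state.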